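In `COC(=O)[C:7]#[N+:9][S-:1].CO[C:6]1=[CH:3]CCC1=O>>COC(=O)[C:7]1=[N:9][S:1][C@:6]2(OC)C(=O)CC[C@H:3]12`, a methoxycarbonyl group sits on C7, while C6 carries a methoxy group and stands next to a ketone carbonyl, and C3 carries one hydrogen and is bonded to a ring methylene. As drawn, from left to right, this step is a 1,3-dipolar cycloaddition of a nitrile sulfide to an alkene. The nitrile sulfide `COC(=O)[C:7]#[N+:9][S-:1]` is an open chain running from C7 through N9 to S1, with a triple bond C7-N9, a formal positive charge on N9 and a formal negative charge on S1. The alkene `CO[C:6]1=[CH:3]CCC1=O` is a cyclic ketone: its five-membered ring holds C6, C3, two methylene carbons and the carbonyl carbon, and C3-C6 is its double bond. The right side shows one molecule, `COC(=O)[C:7]1=[N:9][S:1][C@:6]2(OC)C(=O)CC[C@H:3]12`, in which two five-membered rings share C3-C6. The new ring holds C7, N9, S1, C6 and C3, and the other ring is now a saturated cyclic ketone. On the product side, C7-C3 forms and S1-C6 forms. C7-N9 drops to a double bond, and C3-C6 drops to a single bond. No pair of atoms bonded on the left is parted on the right. The product is drawn with no formal charges, and N9 has a double bond to C7 and a single bond to S1. C6 is bonded to S1, the methoxy oxygen, the carbonyl carbon and C3. C3 is bonded to C7, C6, a methylene carbon and its hydrogen. Both C3 and C6 are drawn as stereocentres with a specified configuration. Each reaction energy is taken between the separate, relaxed molecules of the two sides; the comparison is of electronic energies in the gas phase; one set of geometries, optimised at B3LYP-D3(BJ)/def2-SVP, serves both levels. For this step the calculation gives a reaction energy of -43.9 kcal/mol at B3LYP-D3(BJ)/def2-SVP and of -52.4 kcal/mol at ωB97M-V/def2-TZVP: the reaction energy shifts by -8.5 kcal/mol. Among the 792 steps counted for this class, the same change of level shifts the reaction energy by -7.6 kcal/mol in the median, by -9.4 kcal/mol to -6.3 kcal/mol in eight of ten; this step, one of those counted, lies inside that span. For a further step in this class, take 7.6 kcal/mol off the value at B3LYP-D3(BJ)/def2-SVP, and the result estimates its reaction energy at ωB97M-V/def2-TZVP, allowing 1.8 kcal/mol, as far as that span reaches from the median; it is the shift's spread that the margin measures: how near either level comes to the true value is another matter. Applied to this step, the rule turns -43.9 kcal/mol into -51.5 kcal/mol (less 7.6 kcal/mol); at ωB97M-V/def2-TZVP the calculation gives -52.4 kcal/mol; the difference, 0.9 kcal/mol, is inside the margin.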